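Start at the reactant end of the path, every bond still as drawn on the left of `C/[N:3]=[N+:2](\C)[N-:4]C(=O)C(F)(F)F.C[C:1]([N+](=O)[O-])=[CH2:6]>>C[N:3]1[N:2](C)[N:4](C(=O)C(F)(F)F)[CH2:6][C@@:1]1(C)[N+](=O)[O-]`. The step drawn here, read from left to right, is a 1,3-dipolar cycloaddition of an azimine to an alkene.

Two separate molecules stand at this end of the path. The azimine is `C/[N:3]=[N+:2](\C)[N-:4]C(=O)C(F)(F)F`: a chain of three nitrogens, with N2 in the middle carrying the formal plus charge, N4 at one end carrying the formal minus charge, and N3 at the other end joined to N2 by a double bond. The alkene is `C[C:1]([N+](=O)[O-])=[CH2:6]`, with its double bond between C1 and C6.

Now the groups, atom by atom, so I can keep them straight when I reread this. N3 bears a methyl group. N2, the neighbour of both end nitrogens, bears a methyl group as well. N4 bears the trifluoroacetyl group: its carbonyl carbon is bonded directly to N4, and the trifluoromethyl group sits on that carbonyl carbon. C1 is the substituted end of the alkene and bears a methyl group and the nitro group, the latter bonded through its nitrogen. C6 is the methylene end, with two hydrogens on it.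

Which end meets which? N3 goes to C1, and N4 goes to C6. N3-C1 forms, and N4-C6 forms. Those are the two new bonds, and no bond breaks. N3-N2 drops to a single bond, and C1-C6 drops to a single bond. The formal charges on N2 and N4 are gone on the right-hand side, while the nitro group keeps its own.

The product `C[N:2]1[N:4](C(=O)C(F)(F)F)[CH2:6][C@@:1](C)([N+](=O)[O-])[N:3]1C` is a five-membered ring holding three nitrogens and two carbons. Walking round it: N3, N2, N4, C6, C1, and back to N3. Every substituent stays on its atom: methyl groups on N3 and N2, the trifluoroacetyl group on N4, the methyl and nitro groups on C1. C6 is now a ring methylene between N4 and C1. C1 is now a stereocentre, with N3, C6, the methyl group and the nitro group as its four substituents. The path followed here passes through the exo transition state.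

Energies are electronic, at B3LYP-D3(BJ)/def2-SVP in the gas phase, counted from the complex of the two partners; how far a bond has come means the share made of its change in Wiberg bond order between the path's two ends. This step's barrier is 15.0 kcal/mol and its reaction energy -22.6 kcal/mol. At the saddle point N3-C1 measures 2.31 Å (bond order 0.28) and N4-C6 measures 1.94 Å (bond order 0.48). At the saddle point the two forming bonds have come 38% of their way on the mean; its class, 212 steps computed alike, has a median of 38%, with eight of ten from 34% to 42%: this step lies inside that span. Halved at the median of their reaction energies, -29.1 kcal/mol, these steps show a median of 37% at the saddle points of the more downhill half and of 39% in the other half: in this class the bonds have come less far at the saddle points of the more downhill steps; this step is of the less downhill half. Over 159 classes computed alike the classes' saddle points lie at a median of 26% in the most downhill third of the classes, by their median reaction energies (-108.0 kcal/mol to -34.6 kcal/mol), of 39% in the middle third and of 51% in the third at the uphill end (-9.5 kcal/mol to +38.3 kcal/mol); this step's class, at -29.1 kcal/mol, stands in the middle third; for related steps textbooks know this direction, the more downhill the earlier the saddle point, as the Hammond postulate. In this step's class the bonds have come within 4 points of the class's median in eight of ten or more of the steps: so much to allow for on a next step of the class; less far the more downhill that next step is.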